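`[CuH:1]<-1(<-[P:3](C)(C)C)(<-[CH:4](=[CH2:5]1)C[C@@H](c1cocc1)Nc1ccccc1)<-[P](C)(C)C`

You asked what really changes in this step, and a good way in is to list what stays: the furan ring, the phenylamino group and the carbon that holds them both appear on either side, and a methylene links that carbon to C4 throughout. Keep those groups in the background and look at the whole step: `[CuH:1]<-1(<-[P:3](C)(C)C)(<-[CH:4](=[CH2:5]1)C[C@@H](c1cocc1)Nc1ccccc1)<-[P](C)(C)C>>[Cu:1]([C@@H:4]([CH3:5])C[C@H](Nc1ccccc1)c1cocc1)(<-[P](C)(C)C)<-[P:3](C)(C)C`. Arrows mark ligand atoms that lend electrons to the metal, and neighbouring carbons with arrows are held side-on as one unit. Read the left side with that in hand, and start at the metal. The ligands of Cu1 at the start include two trimethylphosphine ligands. Copper also carries the hydride H1 directly, and the alkene C4-C5 sits on it through both carbons. C5 is the bare end of that alkene, a terminal methylene, while C4 carries the side chain with the furan ring and the phenylamino group. On the right side, C4 is bonded to Cu1 as an alkyl carbon, and C5 has become a methyl group. What happens here is the shift of a hydride from copper to the end carbon of a bound alkene. The labels tell you where to look. In the drawing C5-H1 forms while Cu1-H1 and Cu1-C5 break. The origin of coordinates and energies is a neural network potential, OrbMol v2; OrbMol v2 was fitted to ωB97M-V/def2-TZVPD, and a small network trained at this level on similar steps corrected energies and geometries alike.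

The drawing still leaves some matters open, and you can put them as questions. Could copper end on the other alkene carbon? The direction of addition was set by the drawing and not found by the calculation, and the direction with Cu1 on C5 is not told here. Does the amine nitrogen or the furan ring meet the hydride before the alkene does? Whether the hydride would take another group of the molecule first was not examined. And which spin state do these structures carry? All three points were computed with paired spins, as a singlet.

With those answers set aside, follow the shape from start to end. Begin with the hydrogen on its way from metal to carbon. In the reactant form Cu1-H1 is 1.60 Å, at the transition state 1.62 Å. C5-H1 is 1.67 Å at the transition state and 1.10 Å in the product form. Now turn to the metal and its hold on the alkene end. Cu1-C5 is 2.25 Å in the reactant form, 2.13 Å at the transition state and 2.98 Å in the product form. C4-C5 moves from 1.35 Å through 1.41 Å in the transition structure to 1.53 Å. Then read the bonds that copper carries into the alkyl complex. Cu1-C4 is 2.02 Å in the product form. Cu1-P3 runs from 2.25 Å in the transition structure to 2.29 Å in the product form.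

Last come the energies. The measure is gas-phase electronic energy, from the starting minimum. On that scale the path crosses a saddle point 12.4 kcal/mol above the start. The barrier belongs to one initial conformer. The end lies 16.5 kcal/mol below the start. Electronic energies hold no zero-point energy, and a hydrogen moves in this step. The other steps of the cycle were left out.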